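Start with what the drawing can vouch for: `C/[N+:1]([O-:2])=[CH:7]/C1CC1.C/[CH:8]=[CH:9]\CC#N>>C[N:1]1[O:2][C@H:9](CC#N)[C@H:8](C)[C@@H:7]1C1CC1`. N1 carries a methyl group and O2, and its double bond runs to C7, which bears a cyclopropyl group. In the other molecule, C8 carries a methyl group, and C9 carries a methylene group that leads on to the cyano group. C7-C8 and O2-C9 form, and a five-membered ring closes. C7-N1 drops to a single bond, and so does C8-C9. The step drawn here, read from left to right, is a 1,3-dipolar cycloaddition of a nitrone to an alkene. The transition state is exo.

What has to be known next? How high is the barrier, and what exactly does that figure count? Does it stay put when the kind of energy changes, and when the standard state does?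

No figure means anything until its terms are named. The level is ωB97M-V/def2-TZVP//B3LYP-D3(BJ)/def2-SVP in the gas phase, the energies are given in electronic energy and a barrier is counted from the separated molecules, unless something else is named. On those terms, the calculation finds a 13.7 kcal/mol barrier in electronic energy above the separated molecules at ωB97M-V/def2-TZVP//B3LYP-D3(BJ)/def2-SVP in the gas phase. That is the figure for a structure with its vibrations left out, so what happens once they enter? The saddle point then has a 15.3 kcal/mol barrier in electronic energy with zero-point energy above the separated molecules at ωB97M-V/def2-TZVP//B3LYP-D3(BJ)/def2-SVP in the gas phase. What about thermal terms? Enthalpy brings a 14.5 kcal/mol barrier in enthalpy above the separated molecules at ωB97M-V/def2-TZVP//B3LYP-D3(BJ)/def2-SVP in the gas phase. Next comes the free energy, with a 29.7 kcal/mol barrier in free energy (harmonic, 1 atm) above the separated molecules at ωB97M-V/def2-TZVP//B3LYP-D3(BJ)/def2-SVP in the gas phase.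

Can soft vibrations be trusted as harmonic? The treatment of low modes after Grimme places each vibration's entropy between that of a harmonic oscillator and that of a free rotor, the softer the vibration, the closer to the rotor, while zero-point energy and enthalpy stay harmonic. With that treatment, the step has a 29.7 kcal/mol barrier in free energy (low modes after Grimme, 1 atm) above the separated molecules at ωB97M-V/def2-TZVP//B3LYP-D3(BJ)/def2-SVP in the gas phase.

One assumption remains to be examined, the standard state. Referred to a concentration, the harmonic treatment gives a 27.8 kcal/mol barrier in free energy (harmonic, 1 M) above the separated molecules at ωB97M-V/def2-TZVP//B3LYP-D3(BJ)/def2-SVP in the gas phase. The low-mode treatment, referred to that concentration, gives a 27.8 kcal/mol barrier in free energy (low modes after Grimme, 1 M) above the separated molecules at ωB97M-V/def2-TZVP//B3LYP-D3(BJ)/def2-SVP in the gas phase.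

Where does the step lead? The path has a reaction energy of -25.4 kcal/mol in electronic energy between the minima at the two ends of the path at ωB97M-V/def2-TZVP//B3LYP-D3(BJ)/def2-SVP in the gas phase. It also has a reaction energy of -18.6 kcal/mol in electronic energy between the minima at the two ends of the path at B3LYP-D3(BJ)/def2-SVP in the gas phase.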